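`CC(=O)O[C:8]1=[CH:2][CH2:7][C:9](=O)[O:3][C@@H:1]1C>>CC(=O)O/[C:8]([CH:2]=[CH2:7])=[CH:1]\C.O=[C:9]=[O:3]`

`CC(C)[C:8]1=[CH:2][CH2:7][C:9](=O)[O:3][C@H:1]1C>>CC(C)/[C:8]([CH:2]=[CH2:7])=[CH:1]\C.O=[C:9]=[O:3]`

The two reactions shown share their class: either one, taken from left to right as drawn, is a retro-hetero-Diels-Alder loss of carbon dioxide from a 3,6-dihydro-2-pyranone to a diene.

The single change between the two structures is the group on C8: the acetoxy member bears an acetoxy group at that atom, joined through oxygen, and the isopropyl member bears an isopropyl group, joined through carbon. On the left-hand side of each reaction stands one molecule, a six-membered ring made up of C1, O3, C9, C7, C2 and C8, with a carbonyl oxygen on C9, a methyl group on C1 and a double bond between C2 and C8. On the right-hand side stand two molecules: an open-chain diene and carbon dioxide, which holds C9, O3 and the former carbonyl oxygen. The same bonds change in both members. C7-C9 and C1-O3 break, which opens the ring. C7-C2, C8-C1 and O3-C9 each rise to a double bond, and C2-C8 drops to a single bond. On the left-hand side the group sits on C8, an atom of the ring double bond, and C8 is bonded to C1, where C1-O3 breaks; C7-C9 lies further off. On the right-hand side the group sits on the same atom, now the inner diene carbon, joined by a double bond to C1 and by a single bond to C2.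

Either member's reaction energy is a difference between the separate, relaxed molecules of the two sides: right-hand side less left-hand side; neither kind of energy has structures of its own: structures and harmonic frequencies are those of B3LYP-D3(BJ)/def2-SVP; reaction energies are ranked with their signs, the more negative being the lower, and not ranked at 1.0 kcal/mol or less apart; the four reaction energies are computed at B3LYP-D3(BJ)/def2-SVP for the gas phase; the conditions behind a free energy are an ideal gas at 1 atm for each molecule, and 298.15 K; two product molecules have more free motion than the one reactant had, and only the free energy counts that gain of entropy.

The acetoxy member's reaction energy in electronic energy amounts to 1.5 kcal/mol, the isopropyl member's to 7.3 kcal/mol; the difference comes to 5.8 kcal/mol, and the lower value belongs to the acetoxy member.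

For the reaction energy in free energy the calculation returns -13.3 kcal/mol for the acetoxy member and -7.8 kcal/mol for the isopropyl member, so that the acetoxy member lies 5.5 kcal/mol lower.

The difference, the isopropyl member's reaction energy less the acetoxy member's, is what a formal exchange would cost or give: the isopropyl member's reaction forwards together with the acetoxy member's backwards.

Between electronic energy and free energy the shifts in reaction energy are -14.8 kcal/mol for the acetoxy member, -15.1 kcal/mol for the isopropyl member: the difference goes from +5.8 kcal/mol to +5.5 kcal/mol, a change of 0.3 kcal/mol.

In this class, where 300 pairs of 247 reactions are counted, a reaction energy shifts by 14.4 kcal/mol in the median, a difference by 0.5 kcal/mol (sizes only); eight in ten differences change by 1.2 kcal/mol at most; of 215 pairs with a lower member in electronic energy, that member is still the lower in free energy in 176, the other one in 1, and the call is too close in 38; this pair is part of that count.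

If a further pair from the class is to be judged, take the difference in free energy to be its value in electronic energy: within 1.2 kcal/mol of that value eight times out of ten; the ranking is kept in 176 of 215 ranked pairs; single reaction energies are shifted at least twice as much, 14.4 kcal/mol against 0.5 kcal/mol in the median; agreement between the two settings is counted; the accuracy of the harmonic treatment is a separate matter.

Held against that rule, this pair's difference changes by 0.3 kcal/mol, within the rule's 1.2 kcal/mol; in electronic energy as in free energy, the lower reaction energy belongs to the acetoxy member.

How often such an estimate holds was counted on some computed cases of the class; for further cases it may hold less often.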